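In `C[C:3]1(C)[O:8][CH:6]=[C:2]1C(F)(F)F>>C[C:3](C)=[C:2](C(F)(F)F)[CH:6]=[O:8]` the bond to be broken is O8-C3, and no new link between atoms has to be made. The reactant is a four-membered ring of one oxygen and three carbons. The ring runs through O8, which is joined to C3 and to C6; C3 is joined to C2, and C2 and C6 share the ring's double bond. C3, the carbon end of the bond to be broken, is saturated and bears two methyl groups. Its ring neighbour C2, an alkene carbon, bears the trifluoromethyl group, and C6, the other alkene carbon, bears one hydrogen. The oxygen O8 has only its two ring bonds. O8-C3 breaks and the ring opens. In the same step O8-C6 rises to a double bond, C2-C3 rises to a double bond, and C6-C2 drops to a single bond. The product is an open-chain unsaturated aldehyde, with C6 as its aldehyde carbon, O8 as its carbonyl oxygen, and C2 and C3 as the two ends of its new carbon-carbon double bond. The numbers of 58 reactions of our own computing, each, as drawn, a four-electron ring opening of a 2H-oxete, stand together on a card (a summary in numbers, counted over reactions of one class) of this reaction's class; they all start from 2H-oxete, 3-methyl-2H-oxete, or a 2,2-dimethyl-2H-oxete with a group at position 3. The level is ωB97M-V/def2-TZVP//B3LYP-D3(BJ)/def2-SVP in the gas phase, the energies are electronic, and a barrier counts from the minimum at the reactant end of the path. With 27.9 kcal/mol as their median, eight of ten of the card's barriers fall between 25.6 kcal/mol and 30.1 kcal/mol. The card checks itself: one member is left out and estimated by the median of the rest, and so each in turn; the mean miss is 1.4 kcal/mol, and for 76% of the members the estimate comes within two kcal/mol. The estimate for this reaction is 28.0 kcal/mol: the median of the members beside it. This reaction's own calculation finds a barrier of 26.6 kcal/mol. This barrier lies inside the span in which eight of ten of the card's barriers lie. The estimate came out 1.4 kcal/mol too high, a miss about as large as the card's mean error of 1.4 kcal/mol. At the saddle point, the card has O8-C3 between 2.06 Å and 2.12 Å in eight of ten reactions and estimates 2.09 Å; calculated: 2.10 Å.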